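The reaction `CC/[CH:2]=[N+:1](/C)[CH2-:9].C/[CH:8]=[CH:3]/C(F)(F)F>>CC[C@H:2]1[N:1](C)[CH2:9][C@H:3](C(F)(F)F)[C@H:8]1C` joins a dipole and an alkene. The dipole `[CH2-:9]/[N+:1](C)=[CH:2]\CC` has a methyl group on N1, an ethyl group on C2 and two hydrogens on C9, and the alkene `C/[CH:8]=[CH:3]/C(F)(F)F` has a methyl group on C8 and a trifluoromethyl group on C3. The second member starts from `[CH2-:9]/[N+:1](C)=[CH:2]\[C:5](C)=O`, the same dipole with an acetyl group in place of the ethyl group. The varied group sits directly on C2, an atom that gains a bond.

From the structures one would expect the trifluoromethyl group to pull electron density out of the double bond, and that the encounter would then turn on how electron-rich the dipole termini were. The forecaster reasoned that the acetyl group would draw charge out onto its oxygen and lower the filled frontier orbital of the dipole. It thought that this conjugation would be partly lost as C2 pyramidalized at the transition state. The forecaster expected the ethyl group to leave the carbon termini charge-rich and the frontier orbital high. The forecaster concluded that the ethyl member would have the lower barrier, and it guessed the size of the gap. The level is ωB97M-V/def2-TZVP//B3LYP-D3(BJ)/def2-SVP in the gas phase, the energies are given in electronic energy and a barrier is counted from the separated molecules, unless something else is named. The blind forecast that the ethyl member would have the lower barrier holds: the barrier in electronic energy above the separated molecules at ωB97M-V/def2-TZVP//B3LYP-D3(BJ)/def2-SVP in the gas phase for the ethyl member, -1.2 kcal/mol, is lower than that for the acetyl member, 3.3 kcal/mol. As to the size of the gap, the blind forecast of 3.0 kcal/mol for the gap by which the ethyl member would lie below the other, both barriers taken in electronic energy above the separated molecules at ωB97M-V/def2-TZVP//B3LYP-D3(BJ)/def2-SVP in the gas phase, came out 1.5 kcal/mol too small, which counts as a hit. Between the two members, the barrier in electronic energy above the separated molecules at ωB97M-V/def2-TZVP//B3LYP-D3(BJ)/def2-SVP in the gas phase of the ethyl member lies 4.5 kcal/mol below that of the acetyl member.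

At each transition state the reacting atoms form a ring of five atoms, exo with respect to the methyl group on the alkene. Endo and exo go by the alkene's methyl group here, and not by its trifluoromethyl group. In the acetyl member the non-reacting carbonyl group on C2 is s-cis, its oxygen on the same side of its bond to C2 as the double bond C2-N1. The bond orders are of Wiberg's kind, in the IAO basis and the charges are IAO charges, at B3LYP-D3(BJ)/def2-SVP. The bond that forms at the changed atom is C2-C8. How far has it come? C2-C8 stands at 20% of its change in bond order at the transition state of the ethyl member, and C2-C8 stands at 25% of its change in bond order at the transition state of the acetyl member. At the other carbon end of the dipole, C9-C3 forms. How far has this bond come? The share of its change in bond order that C9-C3 has made at the transition state of the acetyl member, 37%, is larger than that at the transition state of the ethyl member, 16%. Within the ethyl member, C2-C8 and C9-C3 are about equally far along at the transition state of the ethyl member. As for the position on the path, the transition state is early in both members.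

The charges on the reacting carbons come next. On the dipole, the charge on C2 at the transition state of the acetyl member, -0.19 e, is more negative than that at the transition state of the ethyl member, -0.15 e, and the charge on C9 at the transition state of the acetyl member, -0.18 e, is more positive than that at the transition state of the ethyl member, -0.29 e. The dipole's C2-N1 drops to a single bond, and on the alkene side so does C8-C3. At its two carbons, the charge on C8 at the transition state of the acetyl member, -0.11 e, and that at the transition state of the ethyl member, -0.12 e, are about the same, and the charge on C3 at the transition state of the acetyl member, -0.23 e, is more positive than that at the transition state of the ethyl member, -0.26 e.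

The step ends in the five-membered ring of `CC[C@@H]1[C@H](C)[C@@H](C(F)(F)F)CN1C` or, for the acetyl member, of `CC(=O)[C@H]1[C@@H](C)[C@H](C(F)(F)F)CN1C`. Between the two sides of the step, the reaction energy in electronic energy between the separate, relaxed molecules of the two sides at ωB97M-V/def2-TZVP//B3LYP-D3(BJ)/def2-SVP in the gas phase for the ethyl member, -73.7 kcal/mol, is lower than that for the acetyl member, -57.2 kcal/mol. For the two barriers there is a second reading: the barrier in electronic energy above the separated molecules at B3LYP-D3(BJ)/def2-SVP in the gas phase for the acetyl member, -2.4 kcal/mol, is higher than that for the ethyl member, -5.7 kcal/mol.

How does the barrier go with the share of its change that C9-C3 has made at the transition state?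

In this pair the lower barrier in electronic energy above the separated molecules at ωB97M-V/def2-TZVP//B3LYP-D3(BJ)/def2-SVP in the gas phase goes with the smaller share of its change in bond order that C9-C3 has made at the transition state.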